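How high is the barrier of the step `c1c[c:1](cn2cc(-c3ccc(N(C)C)cc3)nc21)[O-:3].C(=C)[CH2:6][Br:2]>>[CH2:6]([O:3][c:1]1ccc2n(c1)cc(-c1ccc(N(C)C)cc1)n2)C=C.[Br-:2]`, and how long are the two changing bonds at its transition state?

The forecaster could see the structures, the bonds that change, the level and the medium; it could see no number of the calculation. In the substrate, O3 carries the negative charge and is bonded to the ring carbon C1. In the allyl bromide, C6 is the methylene carbon that bears Br2 and is bonded to the vinyl group. The drawing shows that O3-C6 forms and C6-Br2 breaks. As drawn, the step is a displacement of halide from an alkyl halide by an aryloxide.

The forecaster reasoned that O3 would attack C6 from the backside and would expel bromide. It assumed that the barrier would be the intrinsic central one, with the electrostatic gain of the encounter banked beforehand. The forecaster thought the oxide would behave like a phenoxide. It reasoned that the charge on O3 would spread into the ring system and would temper the nucleophilicity of the oxygen. Bromide was thought to be a good leaving group. The forecaster thought the vinyl π system would overlap with C6 and would lower the barrier. The forecaster expected a small thermal correction. The forecaster argued that a strong new carbon-oxygen bond and a stable bromide would make the step exergonic and the transition state somewhat early to central. It inferred a stretched carbon-bromine bond and a long forming carbon-oxygen bond.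

Behind both geometries and energies stands a neural network potential, OrbMol v2. Throughout, energies are gas-phase free energy (298 K and 1 atm, Grimme's treatment of low modes), measured from the partners' complex, where nothing else is named. For the step as drawn the calculation arrives at a barrier that comes to 10.9 kcal/mol. The blind guess of 11.5 kcal/mol for the barrier was 0.6 kcal/mol too high. The barrier comes from one initial conformer.

For the breaking bond the optimised structures give C6-Br2 measuring 1.98 Å at the path's reactant end and a C6-Br2 distance of 2.42 Å in the transition state. The guess of 2.32 Å for C6-Br2 was 0.10 Å too short.

Bond orders come next, and here GFN2-xTB supplied the Wiberg bond orders and the charges. Around O3 and C6 the optimised structure has a C6-Br2 bond order of 0.50 at the saddle point, an O3-C6 bond order of 0.25 and a C1-O3 bond order of 1.32.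

The forming bond remains. The structures on that side show O3-C6 of length 1.45 Å at the product end of the path and an O3-C6 distance of 2.12 Å at the saddle point. The guess of 2.03 Å for O3-C6 lay 0.09 Å too short. The potential stands in for ωB97M-V/def2-TZVPD.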